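`[RhH:3]<-1(<-[P](C(C)(C)C)(C(C)(C)C)C(C)(C)C)(<-[CH:2](=[CH2:5]1)CN([C@H]1[C@H](NC(c2cc(c(Cl)cc2)Cl)=O)CCCC1)C)(<-[C-]#[O+])<-[C-:1]#[O+]`

A: Start with what the step leaves alone: the cyclohexane ring, the amide to the dichlorophenyl ring on one ring carbon, and on the neighbouring ring carbon the tertiary amine with its methyl group.

B: A methylene arm runs from that amine to C2, and it stays as well. Show me the whole step.

A: Here it is. `[RhH:3]<-1(<-[P](C(C)(C)C)(C(C)(C)C)C(C)(C)C)(<-[CH:2](=[CH2:5]1)CN([C@H]1[C@H](NC(c2cc(c(Cl)cc2)Cl)=O)CCCC1)C)(<-[C-]#[O+])<-[C-:1]#[O+]>>[Rh:3](<-[P](C(C)(C)C)(C(C)(C)C)C(C)(C)C)(<-[C-]#[O+])(<-[C-:1]#[O+])[C@@H:2](CN([C@H]1[C@@H](CCCC1)NC(=O)c1ccc(Cl)c(Cl)c1)C)[CH3:5]`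

B: Where do these shapes and energies come from?

A: Energies and structures were obtained with OrbMol v2, a neural network potential.

B: What sits on the metal?

A: At the start Rh3 holds tri-tert-butylphosphine and two carbon monoxide ligands. Rh3 also holds H3 and, side-on, the alkene C2-C5. C2 carries the arm, and C5 is the unsubstituted end.

B: Which atoms move?

A: In the drawing C5-H3 forms while Rh3-H3 and Rh3-C5 break. C2 stays on Rh3 and becomes a stereocentre, while C5 ends as a terminal methyl group.

B: What do we call that?

A: What happens here is an insertion of an alkene into a rhodium-hydrogen bond that gives the branched alkyl.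

B: The drawing leaves the path open. Does the alkene start in position to take the hydrogen?

A: At the start the alkene lies across the line from Rh3 to H3, so its turn is part of the climb.

B: How does H3 travel from the metal to carbon?

A: Rh3-H3 is 1.55 Å in the first minimum and 1.61 Å in the transition state. At the saddle point C5-H3 is 1.55 Å, in the second minimum 1.09 Å. The angle Rh3-H3-C5 is 90° in the transition state.

B: What do the alkene carbons do meanwhile?

A: Rh3-C5 stands at 2.24 Å in the transition state, and Rh3-C2 is 2.13 Å at the transition state. In the first minimum C2-C5 is 1.39 Å, at the transition state 1.43 Å, in the second minimum 1.53 Å.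

B: Does the carbon monoxide at C1 respond?

A: Rh3-C1 is 1.92 Å in the first minimum and 1.95 Å at the saddle.

B: Now the energies. How were they refined?

A: OrbMol v2 aims to copy ωB97M-V/def2-TZVPD; a small network trained at that level on like steps corrected its electronic energies.

B: What does the climb cost, then?

A: Gas-phase electronic energy is meant, counted from the starting form. The step needs an activation barrier of 16.6 kcal/mol. The barrier comes from a single starting conformer.

B: And where does it finish?

A: The end lies at 0.3 kcal/mol against the start, which counts as level.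

B: What stays outside these figures?

A: Zero-point energy is not part of the electronic energies, while a hydrogen moves in this step. Forms with the ligands rearranged were not computed.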